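Look with me at the groups around the reacting atoms in this reaction: `CC(=O)OC[C:5](/[CH:9]=[N:3]/C)=[N+:6]=[N-:2]>>CC(=O)OC[c:5]1[cH:9][n:3](C)[n:2][n:6]1`. The step drawn here, read from left to right, is a ring closure of an alpha-diazoimine to a 1,2,3-triazole.

What sits on C5? It carries the diazo group, in which N6 stands between C5 and the end nitrogen N2, with a formal plus charge on N6 and a formal minus charge on N2. C5 also bears a methylene group, and through its oxygen that methylene links to an acetyl group, an acetate ester. The third neighbour of C5 is C9, a carbon with one hydrogen, double-bonded to the imine nitrogen N3. And N3? It carries a methyl group.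

Which bond is new? N3-N2 forms, joining the imine nitrogen to the end of the diazo group and closing a five-membered ring of C5, C9, N3, N2 and N6. In a drawing of that ring with localised bonds, N3-C9 and C5-N6 drop to single bonds and C9-C5 rises to a double bond. N3 now bears its methyl group, C9 and N2, and both formal charges are gone.

Gas phase, electronic energies, barriers from the reactant at its lowest located minimum; the geometries come from B3LYP-D3(BJ)/def2-SVP. This step's barrier reads 7.7 kcal/mol at B3LYP/def2-SVP and 7.3 kcal/mol at B3LYP-D3(BJ)/def2-SVP, a move by -0.4 kcal/mol. The 80 steps of its class computed alike show -0.6 kcal/mol in the median for that change, eight of ten between -1.1 kcal/mol and +0.1 kcal/mol: this step lies inside that span. The allowance, 0.7 kcal/mol, is larger than the class's median move, -0.6 kcal/mol: on a next step of this class computed alike expect the barrier at B3LYP-D3(BJ)/def2-SVP within 0.7 kcal/mol of the barrier at B3LYP/def2-SVP with the median added, as in eight of ten or more of these steps; on a single step the median may bring the sum nearer or take it further off. If nothing is added, this step's barrier at B3LYP/def2-SVP is 0.4 kcal/mol off the one at B3LYP-D3(BJ)/def2-SVP; with the median added the sum reads 7.1 kcal/mol and misses by 0.2 kcal/mol: within the allowance. This step is itself among the 80 steps counted.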